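`C[C:2](N)([OH:3])[CH2:6][CH:5]=O`

A: Start with the bonds. C5-O3 forms, C6-C5 breaks and C2-O3 breaks, while C2-C6 rises to a double bond. The whole step is `C[C:2](N)([OH:3])[CH2:6][CH:5]=O>>C[C:2](N)=[CH2:6].O=[CH:5][OH:3]`.

B: Read it off the reactant for me.

A: In `C[C:2](N)([OH:3])[CH2:6][CH:5]=O` the carbon C2 carries a methyl group, an amino group, the hydroxyl oxygen O3 and the methylene carbon C6. C6 is bonded to the aldehyde carbon C5. The hydroxyl group passes from C2 to C5, and C5 leaves C6. One product is the enamine `C=C(C)N`, the other is formic acid, `O=CO`.

B: Which atoms take part at the saddle point?

A: C2, O3, C5 and C6. At the saddle point these reacting atoms form a ring of four atoms.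

B: Where do the structures come from?

A: The saddle point and the minima on both sides were optimised at B3LYP-D3(BJ)/def2-SVP in the gas phase. Every other level is a single point on those structures.

B: Then two things are open. How does the barrier move when the level changes? And how high is it at each level?

A: A convention comes ahead of any number: energies are given in electronic energy at B3LYP-D3(BJ)/def2-SVP in the gas phase, unless something else is named, and a barrier is counted from the minimum at the reactant end of the path.

B: Take away the dispersion term and keep everything else. What happens?

A: The calculation gives a plain answer: in electronic energy in the gas phase, the change from B3LYP-D3(BJ)/def2-SVP to B3LYP/def2-SVP//B3LYP-D3(BJ)/def2-SVP moves the barrier, counted from the minimum at the reactant end of the path, by 0.1 kcal/mol, which counts as about the same.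

B: And the next level by name?

A: According to the calculation, in electronic energy in the gas phase, the change from B3LYP-D3(BJ)/def2-SVP to M06-2X/def2-TZVP//B3LYP-D3(BJ)/def2-SVP raises the barrier, counted from the minimum at the reactant end of the path, by 5.4 kcal/mol.

B: The remaining one?

A: There the calculation says that in electronic energy in the gas phase, the change from B3LYP-D3(BJ)/def2-SVP to ωB97M-V/def2-TZVP//B3LYP-D3(BJ)/def2-SVP raises the barrier, counted from the minimum at the reactant end of the path, by 3.1 kcal/mol.

B: Now the heights themselves, in the same order of levels.

A: The calculation gives them side by side: keeping the structures of the saddle point and of the minima on both sides as B3LYP-D3(BJ)/def2-SVP gave them, the barrier in electronic energy above the minimum at the reactant end of the path in the gas phase is 40.8 kcal/mol at B3LYP-D3(BJ)/def2-SVP, 40.9 kcal/mol at B3LYP/def2-SVP, 46.2 kcal/mol at M06-2X/def2-TZVP and 43.8 kcal/mol at ωB97M-V/def2-TZVP.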